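The step in `[C@]12(C(=O)Oc3c1c([c:6]c(c3OC)OC[CH:9]=[CH2:4])/C=C/c1cc(cc(O)c1)O)[C@@H](c1ccc(cc1)O)Oc1c2c(O)cc(c1)O>>c1c([C@H]2Oc3c([C@]24c2c(OC4=O)c(c4[c:6](c2/C=C/c2cc(O)cc(O)c2)[C@@H:9](CO4)[CH2:4])OC)c(cc(O)c3)O)ccc(c1)O` has one new bond, C9-C6, and as drawn no bond breaks. C4-C9 becomes single.

As drawn, the step is a five-membered ring closure by an aryl radical onto an allyl group.

Which groups sit on or next to the reacting atoms? C6 is a ring carbon that carries neither hydrogen nor substituent, and the open valence stands there. One ring neighbour of C6 bears the oxygen of the allyloxy group. The other ring neighbour bears the alkenyl chain that links to the dihydroxyphenyl ring. The allyloxy oxygen is tied through a methylene group to C9, the inner carbon of the alkene, and C4 is the terminal methylene carbon. So the new bond goes to the inner alkene carbon, and the drawn product has its open valence on C4, outside the new ring.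

What does the alkene look like in the reactant? The computation shows a C4-C9 distance of 1.32 Å at the start of the path.

How far apart are C9 and C6 in the transition structure, and how long is the alkene bond there? The optimised structure shows C9-C6 at 2.33 Å at the transition state, next to C4-C9 at 1.34 Å at the saddle.

And once the ring is closed? The two bonds come out as C9-C6 at 1.52 Å at the product end and C4-C9 at 1.48 Å at the end of the path.

How high does the barrier lie, and where does the step come out? For these energies, barriers count from the path's first minimum, as gas-phase free energy (Grimme's treatment of low modes, 298 K, 1 atm). The source of structures and energies is OrbMol v2, which is a neural network potential. The ring closure costs a 2.5 kcal/mol barrier. The step as a whole has a reaction energy of -32.7 kcal/mol, between the minima at either end. The barrier comes from one initial conformer. The potential was built to copy ωB97M-V with def2-TZVPD.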